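I begin at the reactant end of the path. Two molecules stand there. I write down what they become: `CC(=O)/[CH:8]=[N+:4](\C)[CH2-:7].CC(=O)O[CH:3]=[CH2:5]>>CC(=O)O[C@@H:3]1[CH2:7][N:4](C)[C@@H:8](C(C)=O)[CH2:5]1`.

The step drawn here, read from left to right, is a 1,3-dipolar cycloaddition of an azomethine ylide to an alkene.

I read the left molecule atom by atom. C8 carries one hydrogen and a carbonyl group with a methyl group on it. N4 carries a methyl group and a formal plus charge. C7 is a methylene end with a formal minus charge. So the three atoms C8, N4 and C7 make a chain. The right molecule is an alkene with two carbons. C3 carries the acetoxy group and one hydrogen. C5 is a methylene end.

Now the right side of the arrow. C8 is joined to C5. C7 is joined to C3. So two bonds form, C8-C5 and C7-C3. C5-C3 drops to a single bond, and so does C8-N4. The product has a five-membered ring with one nitrogen in it. The acetoxy group stays on C3. The carbonyl group stays on C8. N4 keeps its methyl group. I commit to that reading and turn to the path.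

Energies and bond orders come next, so I fix what they mean. The setting, unless another is named: electronic energy, B3LYP-D3(BJ)/def2-SVP, the gas phase, with a barrier measured from the complex of the two partners. Bond orders are Wiberg bond orders in the IAO basis.

I need the two carbon pairs in view. Where do C8 and C5 stand, and C7 and C3, near the start of the stretch in which the bonds change? In the calculation, at 3% of the stretch of the path in which the bonds change, the electronic energy at B3LYP-D3(BJ)/def2-SVP in the gas phase is 2.4 kcal/mol above the complex of the two partners, with C8-C5 at 2.85 Å (bond order 0.05), C7-C3 at 2.84 Å (0.05).

My eyes stay on C8-C5 and C7-C3. Along the path the bonds change in one stage.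

The next mark on the way is the saddle point. Where does the transition state lie? 47% of the stretch of the path in which the bonds change lies before the transition state. How far have the bond changes come at that point? Judged by how far the bond changes have come at the transition state, 32% on average (under 40% early, over 60% late), the transition state is early; the per cent of the stretch says where it lies on the way, which is another measure. How high is the barrier to reach it? The climb comes out as an 8.0 kcal/mol barrier in electronic energy above the complex of the two partners at B3LYP-D3(BJ)/def2-SVP in the gas phase. Beside it stands an 8.8 kcal/mol barrier in electronic energy above the complex of the two partners at ωB97M-V/def2-TZVP//B3LYP-D3(BJ)/def2-SVP in the gas phase.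

I note the shape of this structure too. The transition state is exo, with the acetoxy group on C3 as the reference group. The non-reacting carbonyl group on C8 is s-cis.

Now I go on past the saddle point. I read C8-C5 and C7-C3 again. Next on the path, at 73% of the stretch of the path in which the bonds change, the electronic energy at B3LYP-D3(BJ)/def2-SVP in the gas phase is 5.0 kcal/mol below the complex of the two partners, with C8-C5 at 2.11 Å (bond order 0.64), C7-C3 at 1.87 Å (0.76). At 73% of that stretch the path is not yet at its end: the energy there lies 34.9 kcal/mol above the minimum at the product end of the path. The calculation gives a reaction energy of -39.9 kcal/mol in electronic energy between the minima at the two ends of the path at B3LYP-D3(BJ)/def2-SVP in the gas phase. This step's reaction energy is better taken from ωB97M-V/def2-TZVP, which on the same geometries gives -50.7 kcal/mol.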